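On seeing `N#CC[N:9]=[N+:1]=[N-:3].C[C:2]#[C:8]c1cccc(F)c1>>C[c:2]1[n:9](CC#N)[n:1][n:3][c:8]1-c1cccc(F)c1`, the forecaster thought that the straight azide and the straight alkyne would both have to bend toward the ring, and that this bending should be the main cost of reaching the transition state. As drawn, from left to right, this step is a 1,3-dipolar cycloaddition of an azide to an alkyne. Partner A is `N#CC[N:9]=[N+:1]=[N-:3]`, which bears N1, N3 and N9, and partner B is `C[C:2]#[C:8]c1cccc(F)c1`, which bears C2 and C8.

Read the drawing atom by atom. N9 is the azide nitrogen that carries the cyanomethyl group, N1 is the middle nitrogen and N3 is the terminal one. C2 carries the methyl group, and C8 carries the benzene ring with a fluorine in the meta position. Two bonds form, N9-C2 and N3-C8, and they join N9, N1, N3, C8 and C2 into a five-membered ring. The methyl group, the cyanomethyl group and the fluorinated ring all stay in place as substituents on that ring.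

The forecaster judged both partners to be essentially unactivated. It reasoned that the cyanomethyl group should pull on the azide only slightly. It reasoned that the meta fluorine should exert only a mild pull on the alkyne. The forecaster expected an extra entropic cost in a free energy counted from separate molecules, since the two molecules would lose translational and rotational freedom. The forecaster concluded that the bending and this entropic cost would make up the barrier.

The two ends of each partner should behave differently. The forecaster mistook N3 for the more nucleophilic end of the azide, which is in fact the substituted nitrogen, N9. It expected C8 to be the better acceptor because the aryl ring could stabilise developing charge, but this is probably mistaken, since that stabilisation favours attack at C2. The forecaster concluded that N3-C8 would be the shorter of the two new bonds at the transition state. N9-C2 was thought to be the longer one.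

The forecaster reasoned that a strongly exergonic ring closure should lean the transition state toward the early side. It argued that the large bending needed would keep the geometry from being truly early. The forecaster concluded that the transition state would be central.

The energies come next. Unless something else is named, barriers are counted from the separated molecules and given in free energy (low modes after Grimme, 1 atm), in the gas phase, at ωB97M-V/def2-TZVP//B3LYP-D3(BJ)/def2-SVP. The distortion can be priced for each partner on its own, and the electronic distortion energy of partner A at B3LYP-D3(BJ)/def2-SVP in the gas phase, 18.3 kcal/mol, is larger than that of partner B, 10.7 kcal/mol. Between the two distorted partners the calculation finds an electronic interaction energy of -14.0 kcal/mol between the two distorted partners at the transition state at B3LYP-D3(BJ)/def2-SVP in the gas phase. The 18.3 kcal/mol of electronic energy to distort partner A, the 10.7 kcal/mol of electronic energy to distort partner B and the electronic interaction energy of -14.0 kcal/mol between them add up to the barrier of 15.0 kcal/mol in electronic energy above the separated molecules at B3LYP-D3(BJ)/def2-SVP in the gas phase. Counted as free energy, the climb comes out as a barrier of 35.4 kcal/mol at ωB97M-V/def2-TZVP//B3LYP-D3(BJ)/def2-SVP in the gas phase, in free energy (low modes after Grimme, 1 atm), above the separated molecules. The blind forecast of 34.0 kcal/mol for the barrier in free energy (low modes after Grimme, 1 atm) above the separated molecules at ωB97M-V/def2-TZVP//B3LYP-D3(BJ)/def2-SVP in the gas phase lies 1.4 kcal/mol under the calculated value and counts as a hit. The full step comes with a reaction energy of -53.2 kcal/mol at ωB97M-V/def2-TZVP//B3LYP-D3(BJ)/def2-SVP in the gas phase, in free energy (low modes after Grimme, 1 atm), between the separate, relaxed molecules of the two sides.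

Now the two new bonds at the transition state. The optimised structure has an N9-C2 distance of 2.23 Å at the transition state. The forecast of 2.30 Å for N9-C2 is 0.07 Å longer than the calculated value and counts as a hit. At the other end of the forming ring, the geometry shows an N3-C8 distance of 2.20 Å. The forecast of 2.15 Å for N3-C8 is 0.05 Å shorter than the calculated value and counts as a hit. In the finished ring the computed path ends with an N9-C2 distance of 1.37 Å at the product end of the path and an N3-C8 distance of 1.37 Å.

Bond order is the next thing to look at, along with charge. By bond order is meant the Wiberg bond order in the IAO basis, by charge the IAO charge, at B3LYP-D3(BJ)/def2-SVP. On the orbital side, the gap from the HOMO of partner B to the LUMO of partner A at B3LYP-D3(BJ)/def2-SVP, 4.8 eV, is smaller than the gap from the HOMO of partner A to the LUMO of partner B at B3LYP-D3(BJ)/def2-SVP, 6.8 eV. Between the partners, partner B has given up 0.04 e of charge at the transition state, and partner A has taken up 0.04 e of charge at the transition state. The ring-forming contacts show a bond order of 0.25 for N9-C2 at the transition state and a bond order of 0.28 for N3-C8. The bonds that the partners bring with them stand at a bond order of 2.15 for N1-N3 and a bond order of 2.42 for C2-C8. Measured against the whole path, N9-C2 stands at 20% of its change in bond order, and N3-C8 stands at 22% of its change in bond order. On average the two forming bonds stand at 21% of their change in bond order. N3-C8 and N9-C2 are about equally far along at the transition state. Along the path the bonds change in one stage. On the look of the transition state, the blind forecast that the transition state would be central does not hold: the transition state is early.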